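Question: how high is the barrier when the diazo compound `CC(=O)[C:7](C)=[N+:9]=[N-:8]` adds to the alkyne `N#C[C:6]#[C:5]C#N` to give `CC(=O)[C@]1(C)N=NC(C#N)=C1C#N`, and what does the transition state look like?

On seeing the structures, the forecaster thought of an addition in which the diazo unit closes a ring with the triple bond through one transition state. As drawn, C7 carries an acetyl group and a methyl group, and each alkyne carbon carries a cyano group. C7-C6 forms and N8-C5 forms, and the product ring has five members.

The forecaster reasoned that the two cyano groups would give the alkyne an empty orbital of low energy. It reasoned that the acetyl group would pull density away from C7 and weaken the donation toward the alkyne, while the methyl group was expected to make up for part of that. A barrier of middling height was therefore expected. The forecaster argued that donation from C7 would carry the interaction, so the bond at the carbon end should be the shorter of the two new contacts. The forecaster pictured both contacts as still long, so the transition state should come early on the way to the ring.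

Now the calculation. For naming the two molecules, partner A is `CC(=O)[C:7](C)=[N+:9]=[N-:8]`, which bears C7, N8 and N9, and partner B is `N#C[C:6]#[C:5]C#N`, which bears C5 and C6. Regarding the course of the reaction, the path has a single stage, and the reacting atoms form a ring of five atoms, with the acetyl carbonyl group s-cis to the C7-N9 double bond.

The geometry of the saddle point comes next. The optimised structure has C7-C6 measuring 2.19 Å at the transition state. The forecast of 2.20 Å for C7-C6 came out 0.01 Å too long, which counts as a hit. At the nitrogen end the same structure shows N8-C5 measuring 2.26 Å. For this second contact, the forecast of 2.55 Å for N8-C5 came out 0.29 Å too long. For scale, the finished ring has C7-C6 measuring 1.51 Å at the product end of the path and N8-C5 measuring 1.44 Å.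

How far have the bonds come? A word on definitions is needed here: bond orders are Wiberg bond orders in the IAO basis and charges are IAO charges, at B3LYP-D3(BJ)/def2-SVP. By that measure, C7-C6 stands at 33% of its change in bond order at the transition state, and N8-C5 stands at 24% of its change in bond order. In the mean, on average the two forming bonds stand at 29% of their change in bond order. On the position of the saddle point along the path: the blind forecast that the transition state would be early holds: the transition state is early.

The flow of electrons between the two molecules can be read from the orbitals and the charges. The frontier orbitals give a gap of 3.0 eV from the HOMO of partner A to the LUMO of partner B at B3LYP-D3(BJ)/def2-SVP and a gap of 7.3 eV from the HOMO of partner B to the LUMO of partner A at B3LYP-D3(BJ)/def2-SVP. In the charges, partner A has given up 0.27 e of charge at the transition state.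

The energies remain, and their convention has to be fixed beforehand: the level is ωB97M-V/def2-TZVP//B3LYP-D3(BJ)/def2-SVP in the gas phase and the energies are given in electronic energy, unless something else is named; a barrier is counted from the separated molecules. Splitting the climb into its parts, the 19.3 kcal/mol of electronic energy to distort partner A, the 15.0 kcal/mol of electronic energy to distort partner B and the electronic interaction energy of -24.3 kcal/mol between them add up to the barrier of 10.0 kcal/mol in electronic energy above the separated molecules at B3LYP-D3(BJ)/def2-SVP in the gas phase. The ring closure as a whole comes with a reaction energy of -49.3 kcal/mol in electronic energy between the separate, relaxed molecules of the two sides at ωB97M-V/def2-TZVP//B3LYP-D3(BJ)/def2-SVP in the gas phase. The answer to the question asked is a barrier in electronic energy above the separated molecules at ωB97M-V/def2-TZVP//B3LYP-D3(BJ)/def2-SVP in the gas phase that comes to 10.6 kcal/mol. The blind forecast of 11.0 kcal/mol for the barrier in electronic energy above the separated molecules at ωB97M-V/def2-TZVP//B3LYP-D3(BJ)/def2-SVP in the gas phase came out 0.4 kcal/mol too high, which counts as a hit.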